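Bonds to make and break, labels as in `CO[C:2](C)=[C:7]=O.COC(=O)OC[CH:3]=[O:8]>>COC(=O)OC[C@@H:3]1[C@@:2](C)(OC)[C:7](=O)[O:8]1`: C2-C3 and C7-O8 form, while C2-C7 and C3-O8 each drop to a single bond. Neither of those two comes apart, so no atom leaves and every atom of both molecules ends up in the one product.

The step drawn here, read from left to right, is a [2+2] cycloaddition of a ketene with a carbonyl compound to a beta-lactone.

Left-hand molecule, the ketene: C2 is its substituted carbon and carries a methoxy group and a methyl group, plus the double bond to C7. C7 is the middle carbon, drawn with two double bonds, one to C2 and one to an unlabelled oxygen. That oxygen has no entry among the changing bonds and stays on C7. Neither ketene carbon bears a hydrogen.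

Right-hand molecule, an aldehyde: C3 is the carbonyl carbon, with one hydrogen, a double bond to O8 and a methylene group. The methylene carries the oxygen of a methyl carbonate group, whose own carbonyl and methoxy group take no part in the bond changes. So the carbonate stands one carbon away from C3.

The pairing as drawn is carbon to carbon at C2-C3 and carbon to oxygen at C7-O8. New in the product is a four-membered ring of three carbons and one oxygen, closed through C2, C3, O8 and C7. C7 is now a ring carbonyl carbon bearing O8 and its own oxygen. C2 is a quaternary carbon that holds on to its methyl and methoxy groups. C3 bears its hydrogen and the methylene arm. Both C2 and C3 are drawn as stereocentres with a defined configuration.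

The geometries come from B3LYP-D3(BJ)/def2-SVP; the barriers, electronic energies in the gas phase, count from the separated molecules. This step's barrier reads 16.6 kcal/mol at M06-2X/def2-TZVP and 14.8 kcal/mol at ωB97M-V/def2-TZVP, a move by -1.8 kcal/mol. That move has a median of -0.9 kcal/mol in its class (357 steps computed alike) and runs from -1.3 kcal/mol to 0.0 kcal/mol in eight of ten: this step lies under the lower end of that span. In eight of ten or more of these steps the class's median, added to the barrier at M06-2X/def2-TZVP, gave the barrier at ωB97M-V/def2-TZVP to within 0.9 kcal/mol: on a next step of the class computed alike allow for that much. This step's own sum, 15.7 kcal/mol, misses its barrier at ωB97M-V/def2-TZVP by 0.9 kcal/mol: within the allowance.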